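`FC(c1ccc(/C(=[C:4](/[C:3]([NH:1][c:6]2ccc(Oc3ccc(cc3)Cl)c(Cl)c2)=[O:5])C#N)O)cc1)(F)F`

The part that moves is the C3-N1 bond, which joins the carbonyl carbon C3 to the nitrogen N1 in this molecule: `FC(c1ccc(/C(=[C:4](/[C:3]([NH:1][c:6]2ccc(Oc3ccc(cc3)Cl)c(Cl)c2)=[O:5])C#N)O)cc1)(F)F`. The step is a rotation around the carbon-nitrogen bond in an N-aryl amide. C3 carries O5 and C4, and C4 bears the nitrile and the enol carbon with its hydroxyl group, while N1 carries H1 and the ring carbon C6. Behind both energies and geometries stands a neural network potential, OrbMol v2.

The forecaster read the start as an ordinary secondary amide, with the aryl ring on the O5 side and H1 pointing toward the C4 substituents. The enol hydroxyl was taken to hydrogen-bond to O5, which held the acyl plane rigid and strengthened the donation from nitrogen into the carbonyl. Against this, the nitrogen lone pair was partly shared with the chlorine-bearing ring, and the push-pull enol already fed the acyl carbon. The forecaster therefore began from a typical gas-phase secondary amide barrier, lowered it for the anilide, and restored part of the loss for the hydrogen bond and the electron-poor acyl environment. Twisting was thought to lose both amide and anilide conjugation (mistakenly for the latter, since the nitrogen lone pair can still conjugate with the ring), while the hydrogen bond to O5 largely survived. The end state placed the ring against the C4 side and cost strain and some conjugation, but the slim nitrile kept that penalty moderate. At the transition state, nitrogen was pictured as pyramidalising and C3-N1 as approaching a single bond.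

The calculation follows one half turn through its three points, beginning with the atoms on N1. The side of O5 is held by C6 in the first minimum and by H1 in the second minimum. The dihedral angle O5-C3-N1-H1 is about 180° in the first minimum, 67° at the saddle and about 0° in the second minimum. At the saddle point the torsion angle O5-C3-N1-C6 comes to -62°; it is about 0° in the first minimum and about -160° in the second minimum. At the saddle point both groups on N1 lean toward O5, one on each face of the carbonyl plane. N1-C6 turns as well on the way. C3-N1 moves from 1.35 Å in the first minimum to 1.43 Å at the transition state and to 1.36 Å in the second minimum. For the axis at the saddle point the guess, 1.43 Å, equals what was computed. At the saddle point the angle sum at N1 comes to about 340°; it is 360° in the first minimum and 358° in the second minimum. Only one of the two ways over the top was followed. The remaining bonds at the carbonyl carbon complete the geometry. In the first minimum C3-O5 is 1.24 Å, at the saddle point 1.23 Å, in the second minimum 1.24 Å. C3-C4 measures 1.45 Å in the transition state, against 1.48 Å in the first minimum and 1.47 Å in the second minimum.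

Numbers mean gas-phase electronic energy, counted from the starting minimum. The turn costs a barrier of 18.2 kcal/mol. One starting conformer underlies the barrier. The step ends 6.0 kcal/mol above its start, leaving a barrier of 12.2 kcal/mol for the way back. The potential imitates ωB97M-V in def2-TZVPD. On the barrier the forecaster said 16.0 kcal/mol, which is 2.2 kcal/mol too low. For end minus start the forecast stood at 4.5 kcal/mol, 1.5 kcal/mol too low.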